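I read the drawing before anything else. `COCc1cccc([C:6]#[N+:8][S-:7])c1` holds a chain of three atoms, C6, N8 and S7, with a formal positive charge on N8 and a formal negative charge on S7. C6 carries an aryl ring with a methoxymethyl group in the meta position. Both members share that ring. The partner in the bromo member is `[CH:1]#[C:5]Br`, and in the chloro member it is `[CH:1]#[C:5]Cl`. C1 carries hydrogen. C5 carries the halogen. Two bonds form: C6-C5 and S7-C1. The bromo product is `COCc1cccc(-c2nscc2Br)c1`, with a five-membered ring.

The one change is the halogen. It sits directly on C5, and C5 is a reacting atom. What should that swap do to the barrier? The forecaster reasoned that bromine would be the poorer lone-pair donor into the alkyne. It reasoned that the bromo alkyne would be somewhat more electrophilic and easier to distort. That should favour the bromo member. The larger bromine on C5 should weigh slightly against the forming C6-C5 bond. The forecaster judged that the two effects would oppose each other. It concluded that the two barriers would come out about the same, with a residual gap in favour of bromo.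

Unless something else is named, an energy here is an electronic energy at ωB97M-V/def2-TZVP on geometries from B3LYP-D3(BJ)/def2-SVP in the gas phase, and a barrier is counted from the separated molecules. The blind forecast that the two barriers would come out about the same does not hold: the barrier in electronic energy above the separated molecules at ωB97M-V/def2-TZVP//B3LYP-D3(BJ)/def2-SVP in the gas phase for the bromo member, 10.8 kcal/mol, is lower than that for the chloro member, 12.0 kcal/mol. On the size of the gap, the blind forecast of 0.5 kcal/mol for the gap between the two barriers in electronic energy above the separated molecules at ωB97M-V/def2-TZVP//B3LYP-D3(BJ)/def2-SVP in the gas phase came out 0.7 kcal/mol too small. For the swap on C5, the barrier in electronic energy above the separated molecules at ωB97M-V/def2-TZVP//B3LYP-D3(BJ)/def2-SVP in the gas phase of the bromo member lies 1.2 kcal/mol below that of the chloro member.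

Now the transition states. Charges are IAO charges and bond orders are Wiberg bond orders in the IAO basis, at B3LYP-D3(BJ)/def2-SVP. The transition state is early in both members. I ask about C6-C5, the bond at the halogen's carbon, then about S7-C1. Across the pair, the two members are about the same in the share of its change in bond order that C6-C5 has made, the share of its change in bond order that S7-C1 has made, the charge on C6, the charge on S7 and the charge on C1, all at the transition state. In the bromo member taken alone, S7-C1 and C6-C5 are about equally far along at the transition state of the bromo member. In the chloro member, S7-C1 and C6-C5 are about equally far along at the transition state of the chloro member.

That leaves the atom under the change. One charge is still open, the one on the carbon that holds the halogen. The charge on C5 at the transition state of the bromo member, -0.23 e, is more negative than that at the transition state of the chloro member, -0.16 e.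

Where does the step end? The reaction energy in electronic energy between the separate, relaxed molecules of the two sides at ωB97M-V/def2-TZVP//B3LYP-D3(BJ)/def2-SVP in the gas phase for the chloro member, -90.8 kcal/mol, and that for the bromo member, -90.4 kcal/mol, are about the same.

I close on the same pair of barriers at the level of the geometries. The barrier in electronic energy above the separated molecules at B3LYP-D3(BJ)/def2-SVP in the gas phase for the chloro member, 7.7 kcal/mol, and that for the bromo member, 7.2 kcal/mol, are about the same.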